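Good morning, and keep your eyes on the labels today. Here are your two cases as drawn: the first reaction, `N[c:5]1[nH][o:13][c:4](=[O:8])[cH:3]1>>N[C@:5]1([CH:3]=[C:4]=[O:8])N[O:13]1`, and the second reaction, `O/[CH:14]=[CH:15]\[C:7](O)=[CH:1]/[NH2:9]>>[H]/[N:9]=[CH:1]/[C:7]1(O)[CH:14](O)[CH2:15]1`. Read each from left to right, atom by atom, and write down what is bonded to what before you touch anything else.

What goes in on the left of the first reaction? One molecule, a five-membered ring. Walk round it from C5: then comes the ring nitrogen, then O13, then C4, then C3, and C3 joins back to C5. C5 carries an amino group outside the ring. The ring nitrogen bears one hydrogen and sits directly on O13, so you have nitrogen and oxygen side by side in the ring. C4 carries O8 as a carbonyl oxygen, and its three neighbours are C3, O13 and O8. C3 bears one hydrogen, and written out with plain single and double bonds the ring has its one carbon-carbon double bond between C3 and C5.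

Now follow O13, the atom that moves. C4-O13 breaks, which opens the five-membered ring. C5-O13 forms, which closes a new ring of three atoms: C5, the nitrogen and O13. The bond between that nitrogen and O13 stays in place, and so does the bond from the nitrogen to C5. In the same step C5-C3 drops to a single bond and C4-C3 rises to a double bond. Look at what this does at each carbon. C4 ends up with two neighbours, C3 and O8, and two double bonds in a row: the chain of C3, C4 and O8 is a ketene, hanging from C5. C5 ends up with four single bonds, to the amino nitrogen, the ring nitrogen, O13 and C3, and the drawing marks its handedness. So three things stand at the end that were absent at the start: the three-membered ring, the ketene and a stereocentre at C5. At the transition state four of the five named atoms form a ring, and C4-O8, a bond that is drawn double on both sides and changes only in its computed order, lies outside it. Now count the hydrogens off the drawing: two on the amino group, one on the ring nitrogen, one on C3, and each stays on the atom that held it at the start.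

Each barrier is counted from the minimum at the reactant end of the path; all stand at ωB97M-V/def2-TZVP on geometries from B3LYP-D3(BJ)/def2-SVP in the gas phase. Zero-point and thermal terms come from a frequency calculation at B3LYP-D3(BJ)/def2-SVP, at 298.15 K. For the first reaction, in kcal/mol: 63.9 in electronic energy, 61.4 with zero-point energy, 61.7 as an enthalpy, 61.0 as a free energy (harmonic, 1 atm), 61.1 as a free energy (low modes after Grimme, 1 M).

And the second reaction? Again one molecule goes in, this time an open chain. Start at N9, an amino nitrogen that holds H9 and one further hydrogen. N9 sits on C1, C1 is joined to C7 by a double bond, C7 is joined to C15 by a single bond, and C15 is joined to C14 by a double bond. C7 and C14 each carry a hydroxyl group, and C1, C14 and C15 each bear one hydrogen. You are looking at a diene with an amino group on one end, a hydroxyl group on the other, and a further hydroxyl group on an inner carbon.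

Two bonds form here and one breaks. N9-H9 breaks, and H9 travels along the chain to C15: C15-H9 forms. C7-C14 forms as well, and it closes a three-membered ring of C7, C14 and C15, all carbon. In the same step N9-C1 rises to a double bond, C7-C1 drops to a single bond and C14-C15 drops to a single bond. At the transition state the reacting atoms form a ring of six atoms. Walk the right-hand side of the drawing to see the result. N9 keeps one hydrogen and is double-bonded to C1, an imine, and C1 hangs from C7. C7 keeps its hydroxyl group, C14 keeps its hydroxyl group and its hydrogen, and C15 now holds two hydrogens, the former H9 among them. The end product is a cyclopropane with two hydroxyl groups and an imine side chain.

The barrier of the second reaction, kind by kind, in kcal/mol: 65.2 (electronic energy), 61.2 (with zero-point energy), 61.1 (enthalpy), 61.5 (free energy, harmonic, 1 atm), 61.3 (free energy, low modes after Grimme, 1 M).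

Lay the ring opening of the first reaction beside the chain closure of the second reaction, and in the second reaction a hydrogen is among the atoms whose bonds form or break, in the first reaction none is; both start from one molecule and end as one; the two are paired because their electronic barriers lie within 5.0 kcal/mol, their heavy atoms within three, they share no molecule and are not of one class.

Now read the other differences off the drawings. The first reaction opens a ring of five atoms and ends with a ring of three; the second reaction starts from a chain and ends with a ring of three. The three-membered ring of the first product holds carbon, nitrogen and oxygen, and that of the second holds three carbons. Each starting molecule has seven heavy atoms: three carbons, two nitrogens and two oxygens in the first reaction, four carbons, one nitrogen and two oxygens in the second. An amino group comes through the first reaction intact and is turned into an imine in the second. Each drawing has the same atoms on its left and on its right.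

A move of the standard state from 1 atm to 1 M changes neither free-energy barrier: one species goes in and one saddle point comes out in each reaction. What is left of the last step once the standard state is set aside, about 0.0 in the first reaction and about -0.2 kcal/mol in the second, is the low modes' treatment after Grimme.

In electronic energy the second reaction's barrier is the higher by 1.3 kcal/mol; in free energy (low modes after Grimme, 1 M) the two lie within 1.0 kcal/mol of each other: the gap has closed to within that mark. Zero-point energy gives +1.5, the step to enthalpy +0.4, the step to free energy -1.1 and the last step +0.3 kcal/mol to the first reaction's barrier less the second's: in sum +1.1 kcal/mol, from -1.3 kcal/mol in electronic energy to -0.2 kcal/mol in free energy (low modes after Grimme, 1 M); a plus raises the first reaction's barrier against the second's. Of the four steps zero-point energy moves the gap most; in 74 of every 100 pairs of this kind (a hydrogen at the changing bonds in one reaction alone; both from one molecule to one) drawn as this one is, computed alike, in which one step leads at all, the same step leads; zero-point energy and the step to free energy pull against each other. Adding zero-point energy moves the second reaction's barrier by -4.0 and the first reaction's by -2.5 kcal/mol: the second reaction's step is the lower by 1.5 kcal/mol.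

N9-H9, the bond that breaks in the second reaction, sits at the amino end of the chain as drawn, on the nitrogen bonded to C1. In the calculation, above 2,500 cm-1 the first reaction has four modes in the reactant and four at the saddle point, the second seven and six; in both the first count equals the number of bonds to hydrogen atoms; N9-H9, the one bond to hydrogen that breaks in the second reaction, stands beside one such mode that is missing at its saddle point; the first reaction has no bond to hydrogen that breaks and keeps every such mode. Sort the stretches of the bonds to hydrogen from everything else, and the first reaction's zero-point step has -0.2 from the modes above 2,500 cm-1 and -2.3 kcal/mol from all other modes together, the second's -3.8 and -0.2 kcal/mol: the part of the modes above 2,500 cm-1 is the lower in the second reaction, by 3.6 kcal/mol. Our pair has H9 among the reacting atoms of the second reaction alone, and the zero-point step is the lower where a hydrogen is among the atoms whose bonds form or break, as in 79 of 100 pairs of this kind; here every pair of the kind is counted, whichever step leads, and only the two zero-point steps are compared. The modes above 2,500 cm-1 are the stretches of the bonds to hydrogen; in the second reaction the hydrogen whose bond breaks has no such stretch at the saddle point, and that stretch's zero-point energy comes off the barrier; the modes above 2,500 cm-1 put 3.6 kcal/mol between the two zero-point steps, and all other modes together take back 2.1 kcal/mol of it.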